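Two bonds have to be made in `c1ccc([C:3]#[N+:5][CH2-:2])cc1.C[C:6](C(F)(F)F)=[O:4]>>C[C@:6]1(C(F)(F)F)[C:3](c2ccccc2)=[N:5][CH2:2][O:4]1`: C3-C6 and C2-O4.

As drawn, from left to right, this step is a 1,3-dipolar cycloaddition of a nitrile ylide to a carbonyl group.

What are the two molecules on the left? One is the nitrile ylide, a chain of C3, N5 and C2 with a phenyl ring on C3. The formal positive charge stands on N5 and the formal negative charge on C2, a methylene end. C3 and N5 share a triple bond. The other molecule is a ketone, with O4 double-bonded to C6, and C6 carries a methyl group and a trifluoromethyl group.

What does each new bond join? C3-C6 joins the phenyl-bearing carbon of the ylide to the carbonyl carbon. C2-O4 joins the methylene end to the carbonyl oxygen.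

What is gone on the right? No bond between two atoms is lost. C6-O4 drops to a single bond, and the triple bond between C3 and N5 is drawn as a double bond. Neither formal charge remains.

What stands on the right? One molecule, a five-membered ring of C3, C6, O4, C2 and N5. O4 is an ether oxygen, and C3 is an imine carbon. C6 has three bonded neighbours on the left and four on the right, while C3 has two on the left and three on the right. With four different groups on it, C6 is a stereocentre, drawn in one configuration.

Throughout this class two molecules become one; the two reaction energies told here are taken between the separate, relaxed molecules of the two sides, as the product side's energy less the reactant side's; energies, geometries and harmonic frequencies alike come from B3LYP-D3(BJ)/def2-SVP, gas phase. A correction of +5.5 kcal/mol leads from this step's reaction energy of -59.3 kcal/mol in electronic energy to -53.8 kcal/mol with zero-point energy. Every vibration keeps some energy even at absolute zero, its zero-point energy; where two molecules join, part of their translation and rotation turns into new vibrations, which add to the product side's zero-point energy. Class aside, over 22,029 computed steps in which two molecules become one, none larger than 28 non-hydrogen atoms, the corrections centre on a median of +4.5 kcal/mol, with four in five between +3.4 kcal/mol and +5.6 kcal/mol; where no class is known, add 4.5 kcal/mol to the electronic reaction energy and keep a margin of 1.1 kcal/mol. That margin comes from the classes counted, most of them cycloadditions, and holds less often outside them. Among 51 counted steps of this class the median correction is +6.0 kcal/mol; +5.6 kcal/mol to +6.6 kcal/mol holds four in five; this step's own correction lies under that range. On a further step of the class the estimate of the reaction energy with zero-point energy is its electronic reaction energy plus 6.0 kcal/mol, give or take 0.6 kcal/mol, that range's farthest reach from its median; neither margin says how accurate a reaction energy is at this level: each measures the spread of the correction. The coarser rule, worked on this step, gives -54.8 kcal/mol where the calculation has -53.8 kcal/mol: 1.0 kcal/mol apart, inside the coarser rule's margin of 1.1 kcal/mol. The class's rule on this step: -59.3 kcal/mol plus 6.0 kcal/mol gives -53.3 kcal/mol, 0.5 kcal/mol from the computed -53.8 kcal/mol, inside the class's margin of 0.6 kcal/mol; here the class's rule comes nearer; since the class's margin is the longer side of the class's range, a step beyond the end nearer the median can still lie inside that margin.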